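`COC(=O)[C:7]1=[C:4](Br)[N:5](C)[C:3](=[O:10])[C:1]1=[O:6]`

N5-C3 and C3-C1 are the two bonds that have to break in `COC(=O)[C:7]1=[C:4](Br)[N:5](C)[C:3](=[O:10])[C:1]1=[O:6]>>COC(=O)[C:7](/[C:4](Br)=[N:5]/C)=[C:1]=[O:6].[C-:3]#[O+:10]`, and no two atoms apart on the left are joined on the right.

As drawn, from left to right, this step is a loss of carbon monoxide from a pyrrole-2,3-dione to an imidoylketene.

What is the reactant? A five-membered ring of one nitrogen and four carbons: C7, C4, N5, C3 and C1 in turn. C3 and C1 are neighbouring carbonyl carbons, C3 double-bonded to O10 and C1 to O6. C7 and C4 share the ring's carbon-carbon double bond.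

What sits at the reacting atoms? N5 bears a methyl group, C4 a bromine atom and C7 a methyl ester group.

What becomes of C3? It is one of the two atoms of carbon monoxide, the second product, triply bonded to O10, with a formal negative charge on C3 and a formal positive charge on O10.

And what remains of the ring? The imidoylketene is an open chain running from N5 through C4 and C7 to C1 and on to O6. N5-C4 rises to a double bond, C7-C4 drops to a single bond and C1-C7 rises to a double bond. C1 now carries two double bonds, to C7 and to O6.

A reaction energy is the difference between the separate, relaxed molecules of the two sides; the geometries come from B3LYP-D3(BJ)/def2-SVP and stay the same at both levels; the energies are electronic, in the gas phase.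

This step's reaction energy is 30.8 kcal/mol at B3LYP-D3(BJ)/def2-SVP and 23.3 kcal/mol at ωB97M-V/def2-TZVP: a shift of -7.5 kcal/mol.

Within the class, over 226 counted steps, the shift has its median at -10.5 kcal/mol; -11.2 kcal/mol to -9.6 kcal/mol holds eight of ten; among those counted, this step lies over that span.

As to a further step of the class, take 10.5 kcal/mol off its reaction energy at B3LYP-D3(BJ)/def2-SVP to estimate the one at ωB97M-V/def2-TZVP, with a margin of 0.9 kcal/mol, that span's farthest reach from its median; the margin tells how well the one level can stand in for the other in this class, not how accurate either is.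

For this step the rule yields 30.8 kcal/mol less 10.5 kcal/mol, that is 20.3 kcal/mol, against 23.3 kcal/mol at ωB97M-V/def2-TZVP, 3.0 kcal/mol away, outside the margin.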